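`COC(=O)[C:3]1=[C:10](c2ccc(F)cc2)[N:2](C)[C:4](=[O:8])[C:1]1=[O:7]`

Question: the bonds N2-C4 and C4-C1 have to be broken in `COC(=O)[C:3]1=[C:10](c2ccc(F)cc2)[N:2](C)[C:4](=[O:8])[C:1]1=[O:7]>>COC(=O)[C:3](/[C:10](c1ccc(F)cc1)=[N:2]/C)=[C:1]=[O:7].[C-:4]#[O+:8]`; what is each molecule here, and what becomes of the other bonds around the labelled atoms?

The step drawn here, read from left to right, is a loss of carbon monoxide from a pyrrole-2,3-dione to an imidoylketene.

The reactant is built on a five-membered ring of N2, C4, C1, C3 and C10. N2 carries a methyl group and is bonded to C4 and C10. C4 carries O8 as an amide carbonyl, C1 carries O7 as a ketone carbonyl, and C3 and C10 are joined by the double bond of the ring. C3 bears the methyl ester group and C10 the para-fluorophenyl group.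

Breaking N2-C4 and C4-C1 opens the ring and removes C4 from it along with O8. No two atoms that are unbonded in the reactant are bonded in the products. One product is carbon monoxide, with a triple bond between C4 and O8, a formal negative charge on C4 and a formal positive charge on O8; the C4-O8 bond is double in the reactant. The other product is an open chain. In it, N2-C10 rises to a double bond, the imine bond of the product. C3-C10 drops to a single bond. C1-C3 rises to a double bond, and C3, C1 and O7 make up the ketene unit.

Every barrier here is an electronic energy at B3LYP-D3(BJ)/def2-SVP; barriers are heights above the reactant at its lowest located minimum; the structures are the gas-phase ones throughout, and a solvent model is laid on them in single-point calculations.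

This step has a barrier of 46.0 kcal/mol in the gas phase and one of 51.5 kcal/mol in a conductor-like polarizable continuum model of acetonitrile: a change of +5.5 kcal/mol.

Among the steps counted for the class, 245 in all, the shifts centre on a median of +5.1 kcal/mol, with eight of ten inside +4.0 kcal/mol to +6.0 kcal/mol; this step, itself counted, lies within that span.

Turning to a further step of this class, its barrier in the gas phase plus 5.1 kcal/mol stands for the one in the conductor-like model of acetonitrile; the margin that goes with the estimate is 1.1 kcal/mol, the span's greatest distance from the median; that margin is on the change of medium alone.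

With this step's own numbers the rule reads 46.0 kcal/mol plus 5.1 kcal/mol, or 51.1 kcal/mol; the calculation in the conductor-like model of acetonitrile gives 51.5 kcal/mol, a distance of 0.4 kcal/mol, inside the margin; had nothing been added, 5.5 kcal/mol would lie between the two.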